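The opening thought on seeing `N#CC[C:5]#[CH:4].C[BH:8]C>>C[B:8](C)[C:5](CC#N)=[CH2:4]` concerns the boron atom B8, which bears one hydrogen and two methyl groups. The step drawn here, read from left to right, is a hydroboration of an alkyne by a free monomeric borane, boron and hydrogen adding to one side over four centres. Partner A is `[CH:4]#[C:5]CC#N`, which bears C4 and C5, and partner B is `C[BH:8]C`, which bears B8 and H8. The terminal carbon C4 carries one hydrogen, and the internal carbon C5 carries the cyanomethyl group. As drawn, B8-H8 breaks, C5-B8 and C4-H8 form, and the triple bond between C4 and C5 drops to a double bond. In the product, boron and the cyanomethyl group both stand on C5, and C4 is a methylene end with two hydrogens.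

The forecaster pictured electron-deficient boron reaching toward the pi system of the triple bond. It expected C5-B8 to be engaged at the saddle point but longer than a finished single bond. The bond B8-H8 should be only modestly stretched at that point. The forecaster reasoned that the cyano group should slightly reduce the electron density at C5. It thought that this effect should raise the barrier somewhat. The forecaster judged that a small borane should keep the four-centre addition easy. It inferred its barrier estimate from these two effects. The forecaster concluded that the bond changes should stay short of the midpoint and that the transition state should be early.

Now the path itself. The path runs in one stage. Its height comes next. Barriers are counted from the complex of the two partners; unless something else is named they are given in electronic energy, in the gas phase, at ωB97M-V/def2-TZVP//B3LYP-D3(BJ)/def2-SVP. The calculation gives a 5.7 kcal/mol barrier in electronic energy above the complex of the two partners at ωB97M-V/def2-TZVP//B3LYP-D3(BJ)/def2-SVP in the gas phase. The blind forecast of 11.0 kcal/mol for the barrier in electronic energy above the complex of the two partners at ωB97M-V/def2-TZVP//B3LYP-D3(BJ)/def2-SVP in the gas phase came out 5.3 kcal/mol too high. Across the whole step lies a reaction energy of -50.1 kcal/mol in electronic energy between the minima at the two ends of the path at ωB97M-V/def2-TZVP//B3LYP-D3(BJ)/def2-SVP in the gas phase.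

What does it cost to reshape each partner for the saddle point? The electronic distortion energy of partner A at B3LYP-D3(BJ)/def2-SVP in the gas phase, 4.7 kcal/mol, is smaller than that of partner B, 16.4 kcal/mol. Set against this stands an electronic interaction energy of -20.4 kcal/mol between the two distorted partners at the transition state at B3LYP-D3(BJ)/def2-SVP in the gas phase.

The geometry of the saddle point starts with the carbon-boron contact. The optimised structure has C5-B8 measuring 1.84 Å at the transition state, on the way to C5-B8 measuring 1.58 Å at the product end of the path. The blind forecast of 1.72 Å for C5-B8 at the transition state came out 0.12 Å too short, which counts as a hit. The bond that breaks enters with B8-H8 measuring 1.21 Å at the reactant end of the path and reaches B8-H8 measuring 1.24 Å at the transition state. The forecast of 1.33 Å for B8-H8 came out 0.09 Å too long, which counts as a hit. The new carbon-hydrogen bond stands at C4-H8 measuring 1.94 Å and ends at C4-H8 measuring 1.09 Å at the product end of the path.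

The bond orders are of Wiberg's kind, in the IAO basis and the charges are IAO charges, at B3LYP-D3(BJ)/def2-SVP. Charge moves between the two molecules on the way up: partner A has given up 0.23 e of charge at the transition state, and partner B has taken up 0.23 e of charge at the transition state. The atom B8 holds a charge of 0.21 e on B8 at the reactant end of the path, then a charge of 0.03 e on B8 at the transition state. The atom C4 holds a charge of -0.18 e on C4 at the reactant end of the path, then a charge of -0.06 e on C4 at the transition state.

How far have the bonds come at the saddle point? The structure there carries a bond order of 0.47 for C5-B8, a bond order of 0.09 for C4-H8 and a bond order of 0.80 for B8-H8. The carbon-carbon bond of the alkyne stands at a bond order of 2.36 for C5-C4. In terms of progress, C5-B8 has made 44% of its change in bond order, C4-H8 has made 10% of its change in bond order, and B8-H8 has made 17% of its change in bond order. Along the path C4-H8 lags behind C5-B8. On average the three forming and breaking bonds stand at 24% of their change in bond order at the transition state. The blind forecast that the transition state would be early holds: the transition state is early.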